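`C[C@@:6](Oc1ccccc1)([CH2:4][CH:3]=[CH2:5])[CH:2]=[CH2:9]`

Let us put the groups on the board. C6 carries a methyl group and a phenoxy group. C6 also holds two arms: a vinyl arm running through C2 to C9, and an allyl arm running through C4 and C3 to C5. So C6 is a quaternary carbon with an oxygen on it, and it stands next to both C2 and C4. Here is the step as drawn: `C[C@@:6](Oc1ccccc1)([CH2:4][CH:3]=[CH2:5])[CH:2]=[CH2:9]>>C/[C:6](Oc1ccccc1)=[CH:2]/[CH2:9][CH2:5][CH:3]=[CH2:4]`.

The step drawn here, read from left to right, is a Cope rearrangement.

Reading the two sides, we see that C5-C9 forms and C4-C6 breaks. C3-C4 rises to a double bond, and C6-C2 rises to a double bond. C5-C3 drops to a single bond, and C2-C9 drops to a single bond. On the right-hand side C6 keeps its methyl and phenoxy groups, so the oxygen now sits on a carbon of a double bond.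

What would one expect from these structures alone? The forecaster reasoned that the oxygen on C6 would weaken C4-C6. It reasoned that trading the quaternary carbon for an oxygen-bearing double bond should release energy. The forecaster concluded that such a step would have an early transition state. It expected C4-C6 to change before C5-C9. The forecaster judged that the methyl and phenoxy groups should bring the barrier under that of the unsubstituted parent. It expected a single stage with one saddle point and no intermediate.

Now to the calculation: what follows is electronic energy at B3LYP-D3(BJ)/def2-SVP in the gas phase, with each barrier counted from the minimum at the reactant end of the path, wherever nothing else is named. Bond orders are Wiberg bond orders in the IAO basis and charges are IAO charges.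

Let us watch C5-C9 and C4-C6. 27% of the way along the stretch of the path in which the bonds change, the electronic energy at B3LYP-D3(BJ)/def2-SVP in the gas phase lies 21.5 kcal/mol above the minimum at the reactant end of the path; C5-C9 measures 2.34 Å (bond order 0.17), C4-C6 measures 1.83 Å (0.76).

Where does the transition state lie? The transition state comes at 50% of the stretch of the path in which the bonds change. On the position of the saddle point, the blind forecast that the transition state would be early does not hold: at the transition state the two forming and breaking bonds stand, on average, at 48% of their change in bond order; under 40% counts as early and over 60% as late, so it is central; the per cent of the stretch measures something else, the place on the way. At the transition state the six reacting atoms form a ring, in a chair shape.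

How high is that saddle point? The calculation gives a barrier of 35.4 kcal/mol at ωB97M-V/def2-TZVP//B3LYP-D3(BJ)/def2-SVP in the gas phase, in electronic energy, above the minimum at the reactant end of the path. Beside it stands a barrier of 29.1 kcal/mol at B3LYP-D3(BJ)/def2-SVP in the gas phase, in electronic energy, above the minimum at the reactant end of the path. The blind forecast of 28.0 kcal/mol for the barrier in electronic energy above the minimum at the reactant end of the path at B3LYP-D3(BJ)/def2-SVP in the gas phase lies 1.1 kcal/mol under the calculated value and counts as a hit.

Do C4-C6 and C5-C9 change together or one after the other? C4-C6 has made half of its change by 48% of the stretch of the path in which the bonds change, and C5-C9 has made half of its change by 53% of that stretch. The blind forecast that C4-C6 would change before C5-C9 along the path stays open: the calculation does not settle it. For the profile as a whole, the forecast that the path would run in one stage holds: the path has a single stage.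

On the far side of the saddle point we look again at C5-C9 and C4-C6. 73% of the way along the stretch of the path in which the bonds change, the electronic energy at B3LYP-D3(BJ)/def2-SVP in the gas phase lies 21.5 kcal/mol above the minimum at the reactant end of the path; C5-C9 measures 1.87 Å (bond order 0.76), C4-C6 measures 2.30 Å (0.18). The point at 73% of that stretch is not the path's end: its energy stands 28.1 kcal/mol above the minimum at the product end of the path. For the whole step we get a reaction energy of -6.6 kcal/mol at B3LYP-D3(BJ)/def2-SVP in the gas phase, in electronic energy, between the minima at the two ends of the path.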